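Look at the two molecules as drawn before you think about any energy. The first is `COC(=O)[C:7](C#N)=[N+:8]=[N-:4]`: C7 carries a methyl ester group and a cyano group, is doubly bonded to N8, and N8 is followed by the terminal N4. The second is `[CH:5]#[CH:1]`, with nothing but hydrogen on C5 and C1. What has to happen to reach `COC(=O)[C@:7]1(C#N)[N:8]=[N:4][CH:1]=[CH:5]1`? C7-C5 forms and N4-C1 forms, in the same step, and the reacting atoms make a ring of five at the transition state, with the ester carbonyl group turned s-trans to the C7-N8 double bond.

How high would you put the climb from the drawings alone? The forecaster reasoned that the ester group and the cyano group leave the diazo partner poor in electrons and give it a low empty orbital. It thought that an alkyne bearing only hydrogens would offer this orbital a weak match. It also expected the alkyne to have to bend on the way up, so it expected a barrier that can be crossed yet has to be reckoned with. For the reaction energy the forecaster argued that trading pi bonds for two sigma bonds should release a good deal of energy, and that the small ring would take some of it back.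

Now a convention, said once: what follows is electronic energy at ωB97M-V/def2-TZVP on geometries from B3LYP-D3(BJ)/def2-SVP in the gas phase wherever nothing else is named, with each barrier counted from the separated molecules. At the saddle point you find a barrier in electronic energy above the separated molecules at ωB97M-V/def2-TZVP//B3LYP-D3(BJ)/def2-SVP in the gas phase that comes to 21.4 kcal/mol. On the height of the climb, the blind forecast of 17.0 kcal/mol for the barrier in electronic energy above the separated molecules at ωB97M-V/def2-TZVP//B3LYP-D3(BJ)/def2-SVP in the gas phase was 4.4 kcal/mol too low. The product side lies at a reaction energy of -41.9 kcal/mol in electronic energy between the separate, relaxed molecules of the two sides at ωB97M-V/def2-TZVP//B3LYP-D3(BJ)/def2-SVP in the gas phase. The blind forecast of -42.0 kcal/mol for the reaction energy in electronic energy between the separate, relaxed molecules of the two sides at ωB97M-V/def2-TZVP//B3LYP-D3(BJ)/def2-SVP in the gas phase was 0.1 kcal/mol too low, which counts as a hit.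

Is that the only number you may call the barrier? Walk through the kinds of energy. As a start, going from electronic energy to electronic energy with zero-point energy at B3LYP-D3(BJ)/def2-SVP in the gas phase moves the barrier, counted from the separated molecules, by 0.9 kcal/mol, which counts as about the same. Next, going from electronic energy to enthalpy at B3LYP-D3(BJ)/def2-SVP in the gas phase moves the barrier, counted from the separated molecules, by 0.0 kcal/mol, which counts as about the same. Then comes the step that you will notice: going from electronic energy to free energy (harmonic, 1 atm) at B3LYP-D3(BJ)/def2-SVP in the gas phase raises the barrier, counted from the separated molecules, by 11.0 kcal/mol. What is the treatment of low modes after Grimme? Each vibration's entropy is placed between that of a harmonic oscillator and that of a free rotor, closer to the rotor the softer the vibration, while zero-point energy and enthalpy stay harmonic. With it, going from electronic energy to free energy (low modes after Grimme, 1 atm) at B3LYP-D3(BJ)/def2-SVP in the gas phase raises the barrier, counted from the separated molecules, by 11.3 kcal/mol. Change the standard state in the harmonic treatment, and the saddle point has a barrier in free energy (harmonic, 1 M) above the separated molecules at ωB97M-V/def2-TZVP//B3LYP-D3(BJ)/def2-SVP in the gas phase that comes to 30.4 kcal/mol.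

And from where do you count? The two partners can form a complex, which is a zero of its own. From there the calculation finds a barrier in electronic energy above the complex of the two partners at ωB97M-V/def2-TZVP//B3LYP-D3(BJ)/def2-SVP in the gas phase that comes to 24.2 kcal/mol.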